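A: Start with the neighbours of the moving bond in compound P, `C[C:5](F)([c:2]1ncn[cH:3][c:6]1-[c:7]1[n:1]c2cc(F)c(F)cc2[n:4]1C1CC1)[F:8]`. Of the four atoms beside the axis of compound P, N4 bears a branched alkyl carbon, N1 is bare, C2 bears a branched alkyl carbon and C3 bears a hydrogen.

B: The carbon on N4 belongs to a cyclopropyl ring. The carbon on C2 is C5, which carries a methyl group and two fluorines, F8 among them. C6 sits in a six-membered ring with two ring nitrogens, and C7 sits in the five-membered part of a difluorinated benzimidazole.

A: Now the neighbours in compound Q, `[H]/N=C(\c1ccc([NH:11][C:21]([c:15]2[cH:9]c(C)[n:13][n:20]2-[c:14]2[c:12](S(=O)([CH3:17])=[O:19])cc3ccccc3[cH:16]2)=[O:18])c(F)c1)N1CCCCC1`. Next to the axis of compound Q, C12 bears a sulfonyl group, C16 bears a hydrogen, C15 bears an acyl carbon and N13 is bare.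

B: N20 and N13 are bonded neighbours in a pyrazole that also carries a methyl group. C14 belongs to a naphthalene. The sulfur on C12 holds O19 and a methyl group, and H17 sits on that methyl group. C21 is an amide carbon, and the amide nitrogen holds H11.

A: What do the two motions share?

B: Each shows a turn about the single bond between two aromatic rings, through the point where they lie in one plane. Each axis joins a five-membered ring to a six-membered ring. Each five-membered ring offers a bare nitrogen on one flank and a substituted atom on the other. Each six-membered ring offers one substituted flank and one flank with a hydrogen.

A: The axis atoms differ: C6-C7 joins carbon to carbon, while N20-C14 joins nitrogen to carbon. The group on the six-membered ring also differs, with carbon at C2 and sulfur at C12. These are different molecules, so a gap between them need not come from the axis or ring alone.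

B: All of this is for the gas phase, in electronic energy, with barriers taken from the minimum where the turn starts. The neural network potential OrbMol v2 stands in for ωB97M-V/def2-TZVPD throughout; each barrier comes from one starting conformer only.

A: The first path crosses a saddle point 13.0 kcal/mol above the start for compound P. In the form it leaves the twist about C6-C7 of compound P is about 60°, at the transition state 10°, in the form it reaches about 65°. At the transition state C2 of compound P faces N1 and C3 faces N4.

B: Take C2 and N1 first. F8···N1 of compound P at 2.68 Å is the closest contact on its side at the transition state. C5-C2 of compound P turns as well on the way. The step of compound P ends 1.9 kcal/mol above where it began.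

A: The second path carries a barrier of 19.4 kcal/mol for compound Q. The twist about N20-C14 of compound Q is about 70° in the form it leaves, 8° at the transition state and about 70° in the form it reaches. In the flat form of compound Q C15 lines up with C16, and N13 with C12. The torsion angle C15-N20-C14-C12 of compound Q is -174° at the transition state.

B: Look at C15 and C16. The nearest approach on that side of compound Q is C21···H16 at 2.13 Å. Then go across to N13 and C12. The nearest approach on that side of compound Q is N13···H17 at 2.27 Å. The angle N13-N20-C14 of compound Q moves from 122° through 119° at the transition state to 124°. In the form it leaves N20-C14 of compound Q is 1.43 Å, at the transition state 1.42 Å, in the form it reaches 1.43 Å.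

A: Now follow the amide on C15 and the sulfonyl group on C12. H11···O19 of compound Q goes from 2.1 Å in the form it leaves to 6.1 Å at the transition state and to 6.8 Å in the form it reaches. The motion takes a turn about C15-C21 of compound Q with it.

B: The second minimum of compound Q sits 10.3 kcal/mol above the first. That minimum faces a return barrier of compound Q of 9.1 kcal/mol.

A: Set the two passages side by side. In each, one substituted flank meets a bare nitrogen, and the other substituted flank meets an atom with a hydrogen.

B: In each case one way over the top was computed, and others may exist.

A: The barrier of compound Q is 6.4 kcal/mol higher than that of compound P.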